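Which bonds have to be made and broken in `CC(C)O[C:9](=[O:8])[CH2:4][SiH:3](C)C>>CC(C)O[C:9]([O:8][SiH:3](C)C)=[CH2:4]`? Si3-O8 forms and Si3-C4 breaks. Between the same atoms, C4-C9 rises to a double bond and C9-O8 drops to a single bond.

As drawn, from left to right, this step is a 1,3-shift of a silyl group from carbon to oxygen.

What is the reactant? It is an isopropyl ester. C9 is its carbonyl carbon, double-bonded to O8 and single-bonded to the ester oxygen that carries the isopropyl group. C4 is a methylene carbon joined to C9 on one side and to silicon on the other.

What sits at Si3 beyond the bond that changes? Two methyl groups and one hydrogen, drawn on Si3 on both sides of the arrow. In each structure silicon has four bonds, and the one that differs goes to C4 on the left and to O8 on the right.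

Does the isopropyl end take part? As drawn, it does not. The ester oxygen stays single-bonded to C9 and to the isopropyl group, and none of the bonds that change lies there.

Does anything enter or leave? Nothing does. One molecule stands on each side, the two are isomers, and neither carries a formal charge.

What is new in the product? C4 is now a methylene end, double-bonded to C9. C9 bears two single-bonded oxygens, and O8 links C9 to the dimethylsilyl group.

The geometries come from B3LYP-D3(BJ)/def2-SVP; the barriers, electronic energies in the gas phase, count from the reactant at its lowest located minimum. This step's barrier reads 37.8 kcal/mol at B3LYP-D3(BJ)/def2-SVP and 34.1 kcal/mol at ωB97M-V/def2-TZVP, a move by -3.7 kcal/mol. In its class, 83 steps computed alike, the same change comes to -3.5 kcal/mol in the median and to between -4.1 kcal/mol and -2.8 kcal/mol in eight of ten: this step lies inside that span. For a next step of this class computed alike: add the class's median to the barrier at B3LYP-D3(BJ)/def2-SVP and allow for 0.7 kcal/mol: in eight of ten or more of these steps the sum lay that near the barrier at ωB97M-V/def2-TZVP. For this step the sum is 34.3 kcal/mol and the barrier at ωB97M-V/def2-TZVP 34.1 kcal/mol: 0.2 kcal/mol apart, within the allowance; with nothing added the two barriers lie 3.7 kcal/mol apart; this step is one of the 83 steps counted.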